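How high is the barrier when methanol hands two hydrogens to this imine, and how much does that figure depend on the way it is calculated?

Begin with the groups on the reacting atoms, as drawn in `[CH3:4][OH:6].C/[N:5]=[CH:9]/CC1CCCC1>>[CH2:4]=[O:6].C[NH:5][CH2:9]CC1CCCC1`. As drawn, from left to right, this step is an uncatalysed transfer of two hydrogens from an alcohol to an imine.

The alcohol is methanol, `[CH3:4][OH:6]`. Its carbon C4 carries three hydrogens, one of them the named H4, and is joined to O6. Beyond C4, O6 carries only H6. The imine is `C/[N:5]=[CH:9]/CC1CCCC1`, with its double bond between N5 and C9. N5 carries a methyl group and no hydrogen. C9 carries one hydrogen and a methylene group. That methylene group links the chain to a cyclopentyl ring of five carbons, and no atom of that ring carries a label. Neither molecule has a formal charge as drawn.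

Two bonds form and two break. On the methanol side, H4-C4 breaks and O6-H6 breaks. On the imine side, H4-C9 forms and H6-N5 forms. Two further bonds change their order: C4-O6 rises to a double bond, and C9-N5 drops to a single bond.

On the right stand formaldehyde, `[CH2:4]=[O:6]`, and the secondary amine `C[NH:5][CH2:9]CC1CCCC1`. In formaldehyde, C4 now bears two hydrogens and O6 bears none. In the amine, N5 now bears the former H6 beside its methyl group, and C9 now bears the former H4 as its second hydrogen.

On geometries from B3LYP-D3(BJ)/def2-SVP throughout: electronic energies in the gas phase, with barriers from the separated molecules. The barrier of this step: 29.9 kcal/mol at M06-2X/def2-TZVP; 29.9 kcal/mol at ωB97M-V/def2-TZVP; the move, 0.0 kcal/mol. Its class, 92 steps computed alike, has a median of -0.2 kcal/mol for that change, with eight of ten from -0.6 kcal/mol to +0.2 kcal/mol: this step lies inside that span. A small median move, -0.2 kcal/mol: what counts on a next step of this class computed alike is the allowance, 0.4 kcal/mol around the barrier at M06-2X/def2-TZVP with the median added: it held in eight of ten or more of these steps. On this step itself 29.9 kcal/mol with the median added gives 29.7 kcal/mol, 0.2 kcal/mol from the 29.9 kcal/mol at ωB97M-V/def2-TZVP: within that allowance; with nothing added the two barriers lie 0.0 kcal/mol apart; this step is one of the 92 steps counted.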